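Look at this reaction with me, and cover everything except the structures: `Cc1ccc([N:2]=[N+:9]=[N-:8])cc1.C/[CH:1]=[CH:3]\[N+](=O)[O-]>>Cc1ccc([N:2]2[N:9]=[N:8][C@H:3]([N+](=O)[O-])[C@@H:1]2C)cc1`.

The forecaster's first thought on seeing it was that the nitro group should make C1 the electrophilic end of the alkene. The step drawn here, read from left to right, is a 1,3-dipolar cycloaddition of an azide to an alkene. Partner A is `Cc1ccc([N:2]=[N+:9]=[N-:8])cc1`, which bears N2, N8 and N9, and partner B is `C/[CH:1]=[CH:3]\[N+](=O)[O-]`, which bears C1 and C3.

Now read the drawing as you would at the board. N2 carries the aryl ring, N8 is the terminal nitrogen, and N9 is bonded to both of them. C1 carries the methyl group and C3 carries the nitro group. Two bonds must form, N2-C1 and N8-C3. The product holds a ring of five atoms, three of them nitrogen.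

What can you say about those two forming bonds from the drawing alone? The forecaster reasoned that the two reacting ends would be electronically mismatched. It expected N8-C3, the bond to the nitro-bearing carbon, to form with a delay and to be the longer bond at the transition state. N2-C1 was expected to be the shorter and the more advanced of the pair.

How high should the barrier be? The forecaster judged this azide a reluctant reacting partner. It expected the methyl group on the cis alkene to add resistance, and it reasoned that both points would push the barrier up.

And where should the transition state lie on the path? The forecaster reasoned that two pi bonds would give way to two sigma bonds. It expected a moderate release of energy, so the transition state should lie central.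

Three questions are now open: how long the forming bonds are, where the saddle point lies, and how high the barrier is. Take them in that order, with the calculation in hand.

Begin with the path itself. The path runs in one stage. The saddle point on it carries a single imaginary frequency of 389i cm-1.

Now the distances. The optimised structure has N2-C1 at 2.09 Å at the transition state. The forecast of 2.10 Å for N2-C1 came out 0.01 Å too long, which counts as a hit. For the other forming bond, the saddle point shows N8-C3 at 2.13 Å. The forecast of 2.40 Å for N8-C3 came out 0.27 Å too long. For scale, you can set these beside the finished ring, with N2-C1 at 1.47 Å at the product end of the path and N8-C3 at 1.46 Å.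

How far have the bonds come, then? Distances alone leave that open, so we turn to bond orders. By bond order is meant the Wiberg bond order in the IAO basis, by charge the IAO charge, at B3LYP-D3(BJ)/def2-SVP. In the calculation the saddle point has an N2-C1 bond order of 0.37 at the transition state and an N8-C3 bond order of 0.36. Look also at the bonds inside each partner, where you find a C1-C3 bond order of 1.43 and an N9-N8 bond order of 2.11. N2-C1 stands at 39% of its change in bond order, and N8-C3 stands at 35% of its change in bond order. N2-C1 and N8-C3 are about equally far along at the transition state. On average the two forming bonds stand at 37% of their change in bond order at the transition state. The blind forecast that the transition state would be central does not hold: the saddle point is early.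

Between the two partners, which pair of orbitals stands closest? Partner A offers the HOMO of partner A at -6.2 eV at B3LYP-D3(BJ)/def2-SVP, and partner B offers the LUMO of partner B at -2.5 eV at B3LYP-D3(BJ)/def2-SVP. The gap from the HOMO of partner A to the LUMO of partner B at B3LYP-D3(BJ)/def2-SVP, 3.7 eV, is smaller than the gap from the HOMO of partner B to the LUMO of partner A at B3LYP-D3(BJ)/def2-SVP, 7.0 eV.

Energies come next, and you need their terms fixed before any value. Unless something else is named, an energy here is an electronic energy at PBE0-D3(BJ)/def2-TZVP on geometries from B3LYP-D3(BJ)/def2-SVP in the gas phase and a barrier is counted from the separated molecules. Over the whole step, the calculation arrives at a reaction energy that comes to -27.8 kcal/mol between the separate, relaxed molecules of the two sides, in electronic energy at PBE0-D3(BJ)/def2-TZVP//B3LYP-D3(BJ)/def2-SVP in the gas phase.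

What does a solvent continuum do to the height? Going from the gas phase to the SMD (solvation model based on density) continuum model of acetonitrile at B3LYP-D3(BJ)/def2-SVP, in electronic energy, moves the barrier, counted from the separated molecules, by 0.3 kcal/mol: the two values count as about the same.

Now the height of the climb itself. On the geometries optimised at B3LYP-D3(BJ)/def2-SVP, the saddle point's and those of the minima on both sides, the barrier in electronic energy above the separated molecules in the gas phase comes to 11.7 kcal/mol at B3LYP-D3(BJ)/def2-SVP, 10.2 kcal/mol at B3LYP-D3(BJ)/6-31G(d), 19.4 kcal/mol at M06-2X/def2-TZVP, 15.5 kcal/mol at ωB97X-D/def2-SVP and 14.3 kcal/mol at PBE0-D3(BJ)/def2-TZVP. The blind forecast of 21.0 kcal/mol for the barrier in electronic energy above the separated molecules at PBE0-D3(BJ)/def2-TZVP//B3LYP-D3(BJ)/def2-SVP in the gas phase came out 6.7 kcal/mol too high.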